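`O=S(=O)(c1ccccc1)[N:1]=[N+:7]=[N-:6].C[C:3]#[C:5]Br>>C[c:3]1[n:1](S(=O)(=O)c2ccccc2)[n:7][n:6][c:5]1Br`

`CC(C)(C)[N:1]=[N+:7]=[N-:6].C[C:3]#[C:5]Br>>CC(C)(C)[n:1]1[n:7][n:6][c:5](Br)[c:3]1C`

Each of the two reactions drawn here, read from left to right, is a 1,3-dipolar cycloaddition of an azide to an alkyne.

The alkyne is the same in the phenylsulfonyl member and in the tert-butyl member: a three-carbon chain whose triple bond C3-C5 carries a methyl group on C3 and a bromine atom on C5. The azide unit is also the same, a chain of three nitrogen atoms, N1, N7 and N6, drawn with a formal positive charge on the central N7 and a formal negative charge on the terminal N6. In both members two bonds form: N1-C3 joins the substituted azide end to the methyl-bearing carbon, and N6-C5 joins the terminal azide end to the bromine-bearing carbon. No bond is drawn as breaking. The atoms N1, N7, N6, C5 and C3 close a ring of five atoms. The one group that differs sits directly on N1, an atom that gains a bond. In the phenylsulfonyl member, N1 is bonded to the sulfur atom of a sulfonyl group, and this sulfur also carries two oxygen atoms and a phenyl ring. In the tert-butyl member, N1 is bonded to the central carbon of a tert-butyl group, and this carbon also carries three methyl groups. Each product is a triazole, with the varied group on N1, the methyl group on the neighbouring C3 and the bromine atom on C5: the phenylsulfonyl member gives `Cc1c(Br)nnn1S(=O)(=O)c1ccccc1`, the tert-butyl member `Cc1c(Br)nnn1C(C)(C)C`.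

No structure is optimised anew in the solvent model: the geometries are the gas-phase ones; which barrier is the lower is said only for gaps over 1.0 kcal/mol; either member's barrier starts from the separated molecules; electronic energy and the level B3LYP-D3(BJ)/def2-SVP hold for every barrier here. The phenylsulfonyl member comes to a barrier of 15.2 kcal/mol in the gas phase, the tert-butyl member to one of 17.6 kcal/mol: the two lie 2.4 kcal/mol apart, and the phenylsulfonyl member has the lower barrier. In a conductor-like polarizable continuum model of toluene one finds a barrier of 16.4 kcal/mol for the phenylsulfonyl member and of 18.2 kcal/mol for the tert-butyl member, a gap of 1.8 kcal/mol with the phenylsulfonyl member as the lower. The change from the gas phase to the conductor-like model of toluene moves the phenylsulfonyl member's barrier by +1.2 kcal/mol and the tert-butyl member's by +0.6 kcal/mol; the gap between the two, counted as the tert-butyl member's barrier less the phenylsulfonyl member's, changes from +2.4 kcal/mol to +1.8 kcal/mol, by 0.6 kcal/mol. For the 420 pairs counted in this class, which 327 reactions make up, barriers move by 1.2 kcal/mol in the median, gaps by 0.2 kcal/mol, each taken without its sign; in eight of ten pairs the gap moves by 0.5 kcal/mol at most; 226 of the pairs have a gap that is called in the gas phase: in the conductor-like model of toluene the order is kept in 201 of these, turned round in none and too close to call in 25; the count holds this pair too. For a further pair of this class, the estimate of the gap in the conductor-like model of toluene is the gap in the gas phase, to within 0.5 kcal/mol in eight cases of ten; the barriers themselves move at least twice as far: 1.2 kcal/mol in the median against 0.2 kcal/mol; how true the continuum model is lies outside these numbers. Here the gap moves by 0.6 kcal/mol and so lies beyond the 0.5 kcal/mol that eight of ten keep; and the order stands: the lower barrier is the phenylsulfonyl member's in the gas phase and in the conductor-like model of toluene.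

How often such an estimate holds was counted on some computed cases of the class; for further cases it may hold less often.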